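The reaction `CC(=O)N(C)[C@H]1C[C@H:4]2[N:1]=[N:2][C@@H:8]1[CH:9]=[N:5]2>>CC(=O)N(C)[C@H]1C[CH:4]=[N:5][CH:9]=[CH:8]1.[N:2]#[N:1]` starts from a bicycle with two bridgehead carbons, C4 and C8, joined by three bridges of two atoms each. One bridge is N1 and N2, linked by a double bond; a second is C9 and N5, also linked by a double bond; the third is a saturated pair of carbons. C4 carries one hydrogen and is bonded to N1, to N5 and to the methylene carbon of the saturated bridge. C8 carries one hydrogen and is bonded to N2, to C9 and to the other saturated carbon, which holds the amide nitrogen with its acetyl and methyl groups. The amide group therefore stands next to C8, and the methylene group next to C4. As drawn, from left to right, this step is a retro-Diels-Alder loss of dinitrogen from the bridged adduct of an azine and an alkene or allene. Two bonds break, C8-N2 and N1-C4, and N1 and N2 leave as dinitrogen. C8-C9 rises to a double bond, C4-N5 rises to a double bond, N1-N2 rises to a triple bond, and N5-C9 drops to a single bond. What stays behind is `CC(=O)N(C)[C@@H]1[CH:8]=[CH:9][N:5]=[CH:4]C1`, a six-membered ring with N5 as its one nitrogen.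

The saddle point and the minima on both sides were optimised at B3LYP-D3(BJ)/def2-SVP; B3LYP/6-31G(d) and M06-2X/6-311+G(d,p) are single points on those geometries. How high is the barrier of this step, and how far does its number differ from one level to another? What follows is electronic energy at B3LYP-D3(BJ)/def2-SVP in the gas phase, with each barrier counted from the reactant at its lowest located minimum, wherever nothing else is named. Take the two single points in turn. Set against B3LYP-D3(BJ)/def2-SVP, B3LYP/6-31G(d)//B3LYP-D3(BJ)/def2-SVP moves the barrier, counted from the reactant at its lowest located minimum, by 0.4 kcal/mol: the two values count as about the same; both barriers are in electronic energy in the gas phase. Next, set against B3LYP-D3(BJ)/def2-SVP, M06-2X/6-311+G(d,p)//B3LYP-D3(BJ)/def2-SVP raises the barrier, counted from the reactant at its lowest located minimum, by 2.4 kcal/mol; both barriers are in electronic energy in the gas phase. As for the height of the barrier itself, one set of structures, the saddle point and the minima on both sides as optimised at B3LYP-D3(BJ)/def2-SVP, gives a barrier in electronic energy above the reactant at its lowest located minimum in the gas phase of 9.3 kcal/mol at B3LYP-D3(BJ)/def2-SVP, 8.9 kcal/mol at B3LYP/6-31G(d) and 11.7 kcal/mol at M06-2X/6-311+G(d,p).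

What energy separates the bicycle from the ring and dinitrogen, each relaxed on its own? At the level of the geometries, the step comes out with a -32.1 kcal/mol reaction energy in electronic energy between the separate, relaxed molecules of the two sides at B3LYP-D3(BJ)/def2-SVP in the gas phase. The first single point returns a -35.1 kcal/mol reaction energy in electronic energy between the separate, relaxed molecules of the two sides at B3LYP/6-31G(d)//B3LYP-D3(BJ)/def2-SVP in the gas phase. The second single point returns a -35.5 kcal/mol reaction energy in electronic energy between the separate, relaxed molecules of the two sides at M06-2X/6-311+G(d,p)//B3LYP-D3(BJ)/def2-SVP in the gas phase.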